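`[CH2:10]=[CH:5][O-:6].CO[C:7](=O)/[CH:4]=[CH:3]/[N:8](C)C`

The enolate partner is a short chain: the methylene end C10 is double-bonded to C5, and C5 carries one hydrogen and the oxygen O6, which bears the formal negative charge. The second partner has no formal charge. Its C3 carries one hydrogen and the dimethylamino nitrogen N8 and is double-bonded to C4. C4 carries one hydrogen and is joined to the ester carbon C7, which holds the carbonyl oxygen and the methoxy group. The double bond C3-C4 thus has N8 on one carbon and the ester group on the other. The reaction as drawn is `[CH2:10]=[CH:5][O-:6].CO[C:7](=O)/[CH:4]=[CH:3]/[N:8](C)C>>CO/[C:7]([O-])=[CH:4]/[C@H:3]([CH2:10][CH:5]=[O:6])[N:8](C)C`. As drawn, from left to right, this step is a Michael addition of an enolate or phenolate through carbon.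

One new bond is drawn: C10-C3 forms, joining the methylene end of the enolate to the carbon that bears N8. No bond is drawn as broken. C3-C4 drops to a single bond, C4-C7 rises to a double bond, and the bond from C7 to the carbonyl oxygen drops to a single bond. C10-C5 drops to a single bond, and C5-O6 rises to a double bond. C3-N8 is drawn as a single bond on both sides. In the product as drawn, C5 is an aldehyde carbon, C10 is a methylene group between C3 and C5, and the formal negative charge stands on the oxygen at C7, which also holds the methoxy group and the double bond to C4. Both sides of the reaction carry one formal negative charge overall. The methyl groups on N8 are drawn unchanged.

The path has a single stage. The level is B3LYP-D3(BJ)/ma-def2-SVP (with p functions on hydrogen) in a conductor-like polarizable continuum model of dimethyl sulfoxide, the energies are given in electronic energy and a barrier is counted from the complex of the two partners, unless something else is named; the geometries were optimised in that medium too. The charges are IAO charges and the bond orders are of Wiberg's kind, in the IAO basis.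

The atoms to look at are C10 and C3, the pair that the new bond joins. In the calculation, at 5% of the stretch of the path in which the bonds change, the electronic energy at B3LYP-D3(BJ)/ma-def2-SVP (with p functions on hydrogen) in a conductor-like polarizable continuum model of dimethyl sulfoxide is 6.4 kcal/mol above the complex of the two partners, with C10-C3 at 2.67 Å (bond order 0.05).

Where does the transition state lie? 69% of the stretch of the path in which the bonds change lies before the transition state. How high does the path climb? The computed profile has a barrier that comes to 16.4 kcal/mol in electronic energy above the complex of the two partners at B3LYP-D3(BJ)/ma-def2-SVP (with p functions on hydrogen) in a conductor-like polarizable continuum model of dimethyl sulfoxide. Beside it the calculation places a barrier that comes to 19.0 kcal/mol in electronic energy above the complex of the two partners at ωB97M-V/def2-TZVP//B3LYP-D3(BJ)/ma-def2-SVP (with p functions on hydrogen) in a conductor-like polarizable continuum model of dimethyl sulfoxide. How far has the forming bond come at that saddle point? Early or late is judged here by the bond order: the forming bond has come 58% of its way at the transition state (early under 40%, late over 60%), which makes it central; the place on the way, in per cent of the stretch, is a second measure.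

The bond to look at is again C10-C3. On the computed path, at 75% of the stretch of the path in which the bonds change, the electronic energy at B3LYP-D3(BJ)/ma-def2-SVP (with p functions on hydrogen) in a conductor-like polarizable continuum model of dimethyl sulfoxide is 16.1 kcal/mol above the complex of the two partners, with C10-C3 at 1.93 Å (bond order 0.59). From the point at 75% of that stretch the energy has 5.3 kcal/mol yet to fall to the minimum at the product end of the path. The calculation gives a reaction energy of 10.8 kcal/mol in electronic energy between the minima at the two ends of the path at B3LYP-D3(BJ)/ma-def2-SVP (with p functions on hydrogen) in a conductor-like polarizable continuum model of dimethyl sulfoxide.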